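A hydroxyimino group, a hydroxyl group and an amino group sit on three neighbouring carbons of the chain in `C/[C:7](=[N:5]\O)[CH:8](O)[CH:6](N)[CH3:1]>>C/[C:7]([NH:5]O)=[CH:8]/O.N[CH:6]=[CH2:1]`. In this step, as in every member of its class, a hydrogen-nitrogen bond forms, a carbon-carbon bond breaks, a carbon-hydrogen bond breaks, two carbon-carbon single bonds become double bonds and a carbon-nitrogen double bond becomes a single bond; the members are steps that start from one molecule, all from a public data set and recomputed here. For the class it counts which bonds change and which of them share an atom, nothing else in the molecule; no member has more than 9 non-hydrogen atoms. The reactant `C/[C:7](=[N:5]\O)[CH:8](O)[CH:6]([CH3:1])N` is a single open chain. C7 carries a methyl group and is double-bonded to N5, which bears a hydroxyl group. C8, the neighbour of C7, bears a hydroxyl group and one hydrogen. C6, the neighbour of C8, bears an amino group and one hydrogen. C1 is a methyl carbon attached to C6, and H1 is one of its three hydrogens. The C1-H1 bond breaks and the N5-H1 bond forms. C8-C6 breaks, which cuts the chain into two molecules. C6-C1 rises to a double bond, C8-C7 rises to a double bond, and C7-N5 drops to a single bond. At the saddle point the reacting atoms form a ring of six atoms: N5, H1, C1, C6, C8 and C7. Of the two products, `C/[C:7](=[CH:8]/O)[NH:5]O` is an enol with a hydroxyamino group on C7, its nitrogen N5 now bearing the former H1, and `[CH2:1]=[CH:6]N` has its amino group on a carbon-carbon double bond, with C1 as a methylene end. In this class one molecule passes through the saddle point; its barriers here are measured from the minimum at the reactant end of the path, at B3LYP-D3(BJ)/def2-SVP, gas phase, on that level's own geometries and harmonic frequencies. The zero-point energy is the vibrational energy left at absolute zero; the saddle point's share less the starting point's is added to the electronic barrier. In electronic energy the barrier is 49.1 kcal/mol, with zero-point energy 44.1 kcal/mol: this step's correction comes to -5.0 kcal/mol. In the 33 steps counted for this class the median correction is -4.7 kcal/mol, four in five from -5.4 kcal/mol to -3.7 kcal/mol; this step's correction lies inside that range. To estimate a further step of this class, take 4.7 kcal/mol off its electronic barrier and expect to be within 1.0 kcal/mol, as for at least four in five counted steps. On this step the rule predicts 44.4 kcal/mol, the calculation finds 44.1 kcal/mol, 0.3 kcal/mol away, inside the margin. With the geometries unchanged, a better level, ωB97M-V/def2-TZVP, gives this step an electronic barrier of 58.8 kcal/mol.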